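I start with what is drawn. The diene is `[CH2:1]=[C:4]1CC[C:9]1=[CH2:3]`. A four-membered ring carries two neighbouring ring carbons, C4 and C9. Each of them bears an exocyclic methylene group, C1 on C4 and C3 on C9. The other two ring atoms are plain methylene groups. The partner is `[CH2:6]=[CH2:5]`, with only hydrogens on C5 and C6.

Now the bonds. C1-C6 forms and C3-C5 forms. C1-C4, C9-C3 and C6-C5 each drop to a single bond. C4-C9 rises to a double bond. The reacting atoms form a ring of six at the saddle point. The product is `C1CCC2=C(C1)CC2`, a six-membered ring fused to the four-membered one along the new double bond.

What would one expect from the structures alone? The forecaster reasoned that neither partner carries a group that would bias the electrons. It reasoned that the small ring would lock the two double bonds in the reactive arrangement, so that the cost of reaching it would be spared. The barrier was therefore expected to sit somewhat under that of an open-chain diene with a plain alkene. For the reaction energy, the forecaster reasoned that two new single bonds replacing two pi bonds should give a strong drive. It thought that a double bond inside the four-membered ring would take a few units back.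

I need a convention before any energy: what follows is electronic energy at ωB97M-V/def2-TZVP on geometries from B3LYP-D3(BJ)/def2-SVP in the gas phase wherever nothing else is named, with each barrier counted from the separated molecules. The climb to the saddle point comes out as a 22.7 kcal/mol barrier in electronic energy above the separated molecules at ωB97M-V/def2-TZVP//B3LYP-D3(BJ)/def2-SVP in the gas phase. On the height, the blind forecast of 20.0 kcal/mol for the barrier in electronic energy above the separated molecules at ωB97M-V/def2-TZVP//B3LYP-D3(BJ)/def2-SVP in the gas phase lies 2.7 kcal/mol under the calculated value. Across the whole step I find a reaction energy in electronic energy between the separate, relaxed molecules of the two sides at ωB97M-V/def2-TZVP//B3LYP-D3(BJ)/def2-SVP in the gas phase that comes to -45.8 kcal/mol. The blind forecast of -38.0 kcal/mol for the reaction energy in electronic energy between the separate, relaxed molecules of the two sides at ωB97M-V/def2-TZVP//B3LYP-D3(BJ)/def2-SVP in the gas phase lies 7.8 kcal/mol over the calculated value.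

Now I change the kind of energy, one rung at a time. With vibrations at their lowest level counted in, I get a 25.1 kcal/mol barrier in electronic energy with zero-point energy above the separated molecules at ωB97M-V/def2-TZVP//B3LYP-D3(BJ)/def2-SVP in the gas phase. The enthalpy of activation is the heat content of the saddle point minus that of the reactants, thermal terms included. Here it is a 23.8 kcal/mol barrier in enthalpy above the separated molecules at ωB97M-V/def2-TZVP//B3LYP-D3(BJ)/def2-SVP in the gas phase. Next rung: going from electronic energy to free energy (harmonic, 1 atm) at B3LYP-D3(BJ)/def2-SVP in the gas phase raises the barrier, counted from the separated molecules, by 13.6 kcal/mol. That leaves a 36.2 kcal/mol barrier in free energy (harmonic, 1 atm) above the separated molecules at ωB97M-V/def2-TZVP//B3LYP-D3(BJ)/def2-SVP in the gas phase. I treat the low modes differently and obtain a 36.1 kcal/mol barrier in free energy (low modes after Grimme, 1 atm) above the separated molecules at ωB97M-V/def2-TZVP//B3LYP-D3(BJ)/def2-SVP in the gas phase. I switch the standard state and read a 34.3 kcal/mol barrier in free energy (harmonic, 1 M) above the separated molecules at ωB97M-V/def2-TZVP//B3LYP-D3(BJ)/def2-SVP in the gas phase.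

Last, the level of theory, same geometries throughout: on the geometries optimised at B3LYP-D3(BJ)/def2-SVP, the saddle point's and those of the minima on both sides, the barrier in electronic energy above the separated molecules in the gas phase comes to 16.1 kcal/mol at B3LYP-D3(BJ)/def2-SVP, 15.6 kcal/mol at B3LYP-D3(BJ)/6-31G(d), 20.9 kcal/mol at M06-2X/def2-TZVP and 22.7 kcal/mol at ωB97M-V/def2-TZVP. Against the geometry's own level, going from B3LYP-D3(BJ)/def2-SVP to B3LYP-D3(BJ)/6-31G(d)//B3LYP-D3(BJ)/def2-SVP, in electronic energy in the gas phase, moves the barrier, counted from the separated molecules, by 0.5 kcal/mol, which counts as about the same. For the other functional, going from B3LYP-D3(BJ)/def2-SVP to M06-2X/def2-TZVP//B3LYP-D3(BJ)/def2-SVP, in electronic energy in the gas phase, raises the barrier, counted from the separated molecules, by 4.7 kcal/mol.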